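Which groups sit on or next to the reacting atoms in `C/[N+:1]([CH2-:4])=[CH:2]\C#N.O=[N+]([O-])[CH:5]=[CH2:7]>>C[N:1]1[CH2:4][C@@H:5]([N+](=O)[O-])[CH2:7][C@@H:2]1C#N`? As drawn, from left to right, this step is a 1,3-dipolar cycloaddition of an azomethine ylide to an alkene.

What does the ylide bring? In `C/[N+:1]([CH2-:4])=[CH:2]\C#N`, N1 bears a methyl group and a formal positive charge, and it has two further carbon neighbours. C4 is a methylene end with a formal negative charge, joined to N1 by a single bond as drawn. C2 is joined to N1 by a double bond, and it bears one hydrogen and a cyano group. The two formal charges cancel, and the molecule as a whole is neutral.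

What does the alkene bring? In `O=[N+]([O-])[CH:5]=[CH2:7]`, a double bond joins C5 and C7. C5 bears one hydrogen and a nitro group, drawn with a positive nitrogen and a negative oxygen. C7 is a methylene end with two hydrogens, and the nitro group stands next to it, on C5.

Which atoms join? Two bonds form. C2-C7 forms between the cyano-bearing carbon of the ylide and the methylene end of the alkene. C4-C5 forms between the methylene end of the ylide and the nitro-bearing carbon of the alkene. C7-C5 drops to a single bond, and so does N1-C2.

What is new in the product? `C[N:1]1[CH2:4][C@@H:5]([N+](=O)[O-])[CH2:7][C@@H:2]1C#N` is a saturated ring with five members, one of them nitrogen. N1 is now a neutral amine nitrogen with its methyl group. C5 bears the nitro group and C2 the cyano group, each beside one hydrogen, and both carbons are drawn as stereocentres. C7 is the ring methylene between them.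

On geometries from B3LYP-D3(BJ)/def2-SVP throughout: electronic energies in the gas phase, with barriers from the complex of the two partners. A complex of the two molecules lies 7.2 kcal/mol below them at M06-2X/def2-TZVP, and the saddle point 6.5 kcal/mol below them: counted from the separated molecules the barrier would be negative, so the barriers here count from the complex.

0.7 kcal/mol at M06-2X/def2-TZVP, 0.7 kcal/mol at ωB97M-V/def2-TZVP: this step's barrier moves by 0.0 kcal/mol between the two. Its class, 308 steps computed alike, has a median of -0.3 kcal/mol for that change, with eight of ten from -0.6 kcal/mol to +0.2 kcal/mol: this step lies inside that span. A small median move, -0.3 kcal/mol: what counts on a next step of this class computed alike is the allowance, 0.5 kcal/mol around the barrier at M06-2X/def2-TZVP with the median added: it held in eight of ten or more of these steps. On this step itself 0.7 kcal/mol with the median added gives 0.4 kcal/mol, 0.3 kcal/mol from the 0.7 kcal/mol at ωB97M-V/def2-TZVP: within that allowance; with nothing added the two barriers lie 0.0 kcal/mol apart; this step is one of the 308 steps counted.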